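Let us start with what is drawn. The diene `[CH2:5]=[CH:3][CH:6]=[CH2:4]` carries nothing but hydrogens on its four carbons, C5, C3, C6 and C4. The alkene partner `[CH2:2]=[C:8](C)[N+](=O)[O-]` has a plain methylene end at C2, while C8 bears both a methyl group and a nitro group. Two bonds form, C5-C2 and C4-C8, and the product `C[C@:8]1([N+](=O)[O-])[CH2:4][CH:6]=[CH:3][CH2:5][CH2:2]1` is a six-membered ring. In that ring C8 has four carbon or nitrogen neighbours and no hydrogen. At the saddle point the reacting atoms form a ring of six, in the endo arrangement.

What would one say before seeing any number? The forecaster reasoned that the nitro group on C8 pulls electron density out of the alkene and should bring the barrier below that of a plain alkene. It reasoned that the methyl group on the same carbon should push the barrier back up again. For the reaction energy, the forecaster argued that two pi bonds are traded for two sigma bonds, which should release a lot of energy. It thought that the lost conjugation between nitro group and alkene should trim that release slightly.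

Now we need a convention: what follows is electronic energy at ωB97M-V/def2-TZVP on geometries from B3LYP-D3(BJ)/def2-SVP in the gas phase wherever nothing else is named, with each barrier counted from the separated molecules. For the height of the saddle point, the blind forecast of 18.0 kcal/mol for the barrier in electronic energy above the separated molecules at ωB97M-V/def2-TZVP//B3LYP-D3(BJ)/def2-SVP in the gas phase came out 0.7 kcal/mol too high, which counts as a hit. Turning to the two sides of the arrow, the blind forecast of -40.0 kcal/mol for the reaction energy in electronic energy between the separate, relaxed molecules of the two sides at ωB97M-V/def2-TZVP//B3LYP-D3(BJ)/def2-SVP in the gas phase came out 9.7 kcal/mol too high.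

Next we walk through the kinds of energy for this same saddle point. With the vibrational ground level included, going from electronic energy to electronic energy with zero-point energy at B3LYP-D3(BJ)/def2-SVP in the gas phase raises the barrier, counted from the separated molecules, by 2.1 kcal/mol. The enthalpy of activation is the difference in enthalpy between the transition state and the starting molecules, thermal terms included. We write down a barrier in enthalpy above the separated molecules at ωB97M-V/def2-TZVP//B3LYP-D3(BJ)/def2-SVP in the gas phase that comes to 18.5 kcal/mol. On the free-energy line of the board stands a barrier in free energy (low modes after Grimme, 1 atm) above the separated molecules at ωB97M-V/def2-TZVP//B3LYP-D3(BJ)/def2-SVP in the gas phase that comes to 32.5 kcal/mol. With the other standard state we get a barrier in free energy (low modes after Grimme, 1 M) above the separated molecules at ωB97M-V/def2-TZVP//B3LYP-D3(BJ)/def2-SVP in the gas phase that comes to 30.6 kcal/mol.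

Then we keep the geometries and change the level: the barrier in electronic energy above the separated molecules in the gas phase, always with the saddle point and the minima on both sides as optimised at B3LYP-D3(BJ)/def2-SVP, comes to 10.2 kcal/mol at B3LYP-D3(BJ)/def2-SVP, 19.5 kcal/mol at B3LYP/6-31G(d), 12.0 kcal/mol at M06-2X/6-31G(d), 11.7 kcal/mol at PBE0-D3(BJ)/def2-TZVP and 17.3 kcal/mol at ωB97M-V/def2-TZVP. Against the geometry's own level, in electronic energy in the gas phase, the change from B3LYP-D3(BJ)/def2-SVP to B3LYP/6-31G(d)//B3LYP-D3(BJ)/def2-SVP raises the barrier, counted from the separated molecules, by 9.3 kcal/mol.

The medium comes at the end. For one continuum, going from the gas phase to the SMD (solvation model based on density) continuum model of toluene at B3LYP-D3(BJ)/def2-SVP, in electronic energy, moves the barrier, counted from the separated molecules, by 0.5 kcal/mol, which counts as about the same. For the other, going from the gas phase to the SMD (solvation model based on density) continuum model of acetonitrile at B3LYP-D3(BJ)/def2-SVP, in electronic energy, lowers the barrier, counted from the separated molecules, by 1.5 kcal/mol.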